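`Cl[C:9](=[CH:2]/[CH:5]=[CH2:11])/[CH:1]=[CH:4]\[CH3:8]`

A chlorine atom sits on C9, the middle carbon of a chain of seven carbons. At one end of the chain, the methyl carbon C8 sits on C4 and carries H8. At the other end, the methylene carbon C11 sits on C5. C1 and C2 flank C9, one on each side, and each bears one hydrogen. Three double bonds alternate along the chain, C4 to C1, C9 to C2 and C5 to C11, as the labelled structure shows: `Cl[C:9](=[CH:2]/[CH:5]=[CH2:11])/[CH:1]=[CH:4]\[CH3:8]`.

Where can H8 go? Both paths take it from C8, and they part at its destination.

On the one-seven hydrogen shift to EZ-alkenes path, H8 travels to C11, the far end of the chain. H8-C11 forms and H8-C8 breaks. C8-C4, C1-C9 and C2-C5 rise to double bonds, while C4-C1, C9-C2 and C5-C11 drop to single bonds. The labelled reaction is `Cl[C:9](=[CH:2]/[CH:5]=[CH2:11])/[CH:1]=[CH:4]\[CH3:8]>>Cl[C:9](/[CH:2]=[CH:5]\[CH3:11])=[CH:1]/[CH:4]=[CH2:8]`. Its product, `C=C/C=C(Cl)\C=C/C`, is again a chain of three alternating double bonds with chlorine on C9.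

On the one-five hydrogen shift to E-alkene path, H8 travels to C2, right beside the chlorine-bearing carbon. H8-C2 forms and H8-C8 breaks. C8-C4 and C1-C9 rise to double bonds, while C4-C1 and C9-C2 drop to single bonds. The labelled reaction is `C=C/[CH:2]=[C:9](Cl)\[CH:1]=[CH:4]/[CH3:8]>>C=C[CH2:2]/[C:9](Cl)=[CH:1]\[CH:4]=[CH2:8]`. Its product, `[CH2:8]=[CH:4]/[CH:1]=[C:9](/Cl)[CH2:2]C=C`, has a saturated carbon at C2, which separates the far double bond from the other two.

What should these structures mean for the two barriers? The forecaster reasoned that the difference would lie in what happens to the conjugation. It expected that the one-five shift would break conjugation and that the product would lie uphill. It reasoned that the transition state would feel that cost. The forecaster expected that the one-seven shift would regenerate a conjugated triene and that this shift would be nearly thermoneutral. It thought that the arrangement of the longer shift would accommodate the migrating hydrogen well. The forecaster expected that the one-seven path would have the clearly lower barrier. The forecaster guessed a size for the gap too.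

Energies are given in electronic energy at ωB97M-V/def2-TZVP//B3LYP-D3(BJ)/def2-SVP in the gas phase, unless something else is named, and a barrier is counted from the reactant at its lowest located minimum. On the order of the two paths, the blind forecast that the one-seven hydrogen shift to EZ-alkenes path would have the lower barrier holds: the barrier in electronic energy above the reactant at its lowest located minimum at ωB97M-V/def2-TZVP//B3LYP-D3(BJ)/def2-SVP in the gas phase on the one-seven hydrogen shift to EZ-alkenes path, 28.0 kcal/mol, is lower than that on the one-five hydrogen shift to E-alkene path, 41.9 kcal/mol. The blind forecast of 12.0 kcal/mol for the gap by which the one-seven hydrogen shift to EZ-alkenes path would lie below the other, both barriers taken in electronic energy above the reactant at its lowest located minimum at ωB97M-V/def2-TZVP//B3LYP-D3(BJ)/def2-SVP in the gas phase, came out 1.9 kcal/mol too small, which counts as a hit.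

How far has H8 travelled at each saddle point? Bond orders are Wiberg bond orders in the IAO basis and charges are IAO charges, at B3LYP-D3(BJ)/def2-SVP. On the one-seven hydrogen shift to EZ-alkenes path, H8 stands between C8 and C11, at 1.37 Å for H8-C11 and 1.37 Å for H8-C8 at the transition state of the one-seven hydrogen shift to EZ-alkenes path. At the transition state of the one-seven hydrogen shift to EZ-alkenes path, H8-C8 and H8-C11 are about equally far along. On the one-five hydrogen shift to E-alkene path, H8 stands between C8 and C2, at 1.47 Å for H8-C2 and 1.42 Å for H8-C8 at the transition state of the one-five hydrogen shift to E-alkene path. The transition state is central in both paths.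

Which path does the calculation put ahead, and by what margin? The one-seven hydrogen shift to EZ-alkenes path is favoured over the one-five hydrogen shift to E-alkene path, of the paths computed, and the barrier in electronic energy above the reactant at its lowest located minimum at ωB97M-V/def2-TZVP//B3LYP-D3(BJ)/def2-SVP in the gas phase of the one-seven hydrogen shift to EZ-alkenes path lies 13.9 kcal/mol below that of the one-five hydrogen shift to E-alkene path.

What sets the two saddle points apart? The one bond that both paths break is the place to start. For that bond, H8-C8 at the transition state of the one-seven hydrogen shift to EZ-alkenes path, 1.37 Å, is shorter than that bond at the transition state of the one-five hydrogen shift to E-alkene path, 1.42 Å. The migrating hydrogen and the carbon it leaves can be compared as well: the two paths are about the same in the charge on H8 and the charge on C8, all at the transition state.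

What about the two products? Each path ends in the structure drawn above, and the comparison runs from the common reactant: the reaction energy in electronic energy between the separate, relaxed molecules of the two sides at ωB97M-V/def2-TZVP//B3LYP-D3(BJ)/def2-SVP in the gas phase on the one-seven hydrogen shift to EZ-alkenes path, 0.0 kcal/mol, is lower than that on the one-five hydrogen shift to E-alkene path, 3.4 kcal/mol.

One further pair of barriers remains. The barrier in electronic energy above the reactant at its lowest located minimum at B3LYP-D3(BJ)/def2-SVP in the gas phase on the one-seven hydrogen shift to EZ-alkenes path, 20.4 kcal/mol, is lower than that on the one-five hydrogen shift to E-alkene path, 38.5 kcal/mol.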